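Start with the groups you can read off the drawing: `CC(C)C[C@H:6]1[CH2:4][C:2](=O)[CH2:5]1>>CC(C)C[CH:6]=[CH2:5].O=[C:2]=[CH2:4]`. The step drawn here, read from left to right, is a [2+2] cycloreversion of a cyclobutanone to a ketene and an alkene. What sits at the reacting atoms? C2 is the carbonyl carbon of the four-membered ring and bears the oxygen. C4 and C5 are the methylene groups on either side of it. C6 is joined to both of those methylene carbons and carries one hydrogen and an isobutyl group. Which bonds change? C4-C6 breaks and C5-C2 breaks, and these are opposite sides of the ring. What is new in the products? C4-C2 rises to a double bond, which gives C2 two double bonds, one to oxygen and one to C4. C6-C5 rises to a double bond, and C5 is now a terminal methylene end. Electronic energies in the gas phase, barriers from the reactant at its lowest located minimum; both levels on geometries from B3LYP-D3(BJ)/def2-SVP. At M06-2X/def2-TZVP this step's barrier is 48.9 kcal/mol, at ωB97M-V/def2-TZVP 50.9 kcal/mol: a move by +2.0 kcal/mol. That move has a median of +2.2 kcal/mol in its class (44 steps computed alike) and runs from +1.9 kcal/mol to +3.2 kcal/mol in eight of ten: this step lies inside that span. For a next step computed alike expect the barrier at ωB97M-V/def2-TZVP within 1.0 kcal/mol of its barrier at M06-2X/def2-TZVP plus the class's median: eight of ten or more of the counted steps lay inside. With nothing added this step's barriers at M06-2X/def2-TZVP and at ωB97M-V/def2-TZVP lie 2.0 kcal/mol apart; the class's median added gives a sum of 51.1 kcal/mol, 0.2 kcal/mol away: within the allowance. This step is itself among the 44 steps counted.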